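`O=[S:10]1(=O)[CH2:2][CH:7]=[CH:1][C:3](c2c(F)c(F)c(F)c(F)c2F)=[CH:8][CH2:4]1`

Two methylene groups, C2 and C4, sit on the sulfur S10, which also carries two doubly bonded oxygens, and each methylene has one alkene carbon as its other neighbour, C7 beside C2 and C8 beside C4. The reaction as drawn is `O=[S:10]1(=O)[CH2:2][CH:7]=[CH:1][C:3](c2c(F)c(F)c(F)c(F)c2F)=[CH:8][CH2:4]1>>O=[S:10]=O.Fc1c(F)c(F)c(/[C:3](=[CH:1]/[CH:7]=[CH2:2])[CH:8]=[CH2:4])c(F)c1F`.

The step drawn here, read from left to right, is a cheletropic loss of sulfur dioxide from a 2,7-dihydrothiepine 1,1-dioxide to a hexa-1,3,5-triene whose middle double bond is cis along the chain.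

The left side is one molecule, a seven-membered ring with one sulfur and six carbons. Starting from S10, the ring runs through C2, C7, C1, C3, C8 and C4, with double bonds drawn at C7-C1 and C3-C8. C7, C1 and C8 each carry one hydrogen. C3 carries none: it bears a phenyl ring with fluorine on all five of that ring's open positions.

The right side has two molecules. One is sulfur dioxide, `O=[S:10]=O`, made up of S10 and its two oxygens. The other is an open chain of six carbons, `[CH2:2]=[CH:7]/[CH:1]=[C:3](\[CH:8]=[CH2:4])c1c(F)c(F)c(F)c(F)c1F`, running C2, C7, C1, C3, C8, C4, with the fluorinated phenyl ring on C3, a carbon of the middle double bond.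

C2-S10 breaks and C4-S10 breaks, and S10 has no bond to carbon on the right side. C2-C7 rises to a double bond, C1-C3 rises to a double bond and C8-C4 rises to a double bond. C7-C1 drops to a single bond and C3-C8 drops to a single bond. C2 and C4 are the two ends of the chain, each a methylene carbon with two hydrogens, and they have no bond to each other on either side.

All energies are electronic energies in the gas phase; both levels are run on one set of geometries, from B3LYP-D3(BJ)/def2-SVP; by reaction energy is meant the difference between the separate, relaxed molecules of the two sides. The reaction energy of this step is 12.0 kcal/mol at B3LYP-D3(BJ)/def2-SVP, 15.3 kcal/mol at B3LYP-D3(BJ)/def2-TZVP: the reaction energy shifts by +3.3 kcal/mol. In this class, with 137 steps counted, the shift has its median at +3.2 kcal/mol; +1.7 kcal/mol to +3.9 kcal/mol holds eight of ten; this step, one of those counted, lies inside that span. With a further step of this class in hand, the class's rule gives that step's reaction energy at B3LYP-D3(BJ)/def2-TZVP as the one at B3LYP-D3(BJ)/def2-SVP plus 3.2 kcal/mol, give or take 1.5 kcal/mol (how far that span reaches from its median); such a margin covers the move from one level to the other and says nothing of the error left at the second. This step by the rule: 12.0 kcal/mol plus 3.2 kcal/mol comes to 15.2 kcal/mol; the calculation at B3LYP-D3(BJ)/def2-TZVP has 15.3 kcal/mol; the two values lie 0.1 kcal/mol apart, inside the margin.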